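In the drawing `Cl[C:1]#[N+:2][O-:4].C/[N:7]=[CH:5]/CC(F)(F)F>>C[N:7]1[C:1](Cl)=[N:2][O:4][C@@H:5]1CC(F)(F)F`, a chlorine sits on C1 of the left-hand molecule, while the right-hand molecule has a methyl group on N7 and a trifluoroethyl group, attached through its methylene carbon, on C5.

The step drawn here, read from left to right, is a 1,3-dipolar cycloaddition of a nitrile oxide to an imine.

The nitrile oxide is a three-atom unit of C1, N2 and O4, with a formal plus charge on N2 and a formal minus charge on O4. Its partner, the imine, brings a double bond between N7 and C5, and C5 also carries one hydrogen. The product is one neutral molecule built on a five-membered ring of N7, C1, N2, O4 and C5. Two bonds are new on the product side: C1-N7 forms, joining the carbon end of the nitrile oxide to the imine nitrogen, and O4-C5 forms, joining its oxygen end to the imine carbon. No pair of atoms bonded on the left comes apart on the right. What is gone is one bond from each of two multiple bonds: C1-N2, triple in the nitrile oxide, is a double bond in the ring, and N7-C5 drops to a single bond. The formal charges on N2 and O4 are gone as well. In the product, C5 is drawn as a stereocentre with one defined configuration.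

A reaction energy here is the product side's energy less the reactant side's, taken between the separate, relaxed molecules of the two sides; a single level serves throughout, B3LYP-D3(BJ)/def2-SVP in the gas phase, for geometries and harmonic frequencies too; the class is one in which two molecules become one. The electronic reaction energy of this step, -50.2 kcal/mol, becomes -46.1 kcal/mol with zero-point energy: the correction amounts to +4.1 kcal/mol. Every vibration keeps some energy even at absolute zero, its zero-point energy; where two molecules join, part of their translation and rotation turns into new vibrations, which add to the product side's zero-point energy. Over all 22,029 computed steps in which two molecules become one, whatever their class, none larger than 28 non-hydrogen atoms, the median correction is +4.5 kcal/mol, four in five from +3.4 kcal/mol to +5.6 kcal/mol; for a similar step of a class not counted here: add 4.5 kcal/mol to its electronic reaction energy; margin 1.1 kcal/mol. That count is mostly of cycloadditions, though, and a whole class of any kind can lie outside its margin. Within the class, over 74 counted steps, the correction has its median at +4.1 kcal/mol; +3.5 kcal/mol to +5.0 kcal/mol holds four of five; this step lies inside that range. To estimate the reaction energy with zero-point energy of a further step of this class, add 4.1 kcal/mol to its electronic reaction energy and allow 0.9 kcal/mol, as far as that range reaches from the median; the two margins come from how far the corrections scatter; the error of the level itself is in neither. Worked on this step, the rule by the count of molecules gives -45.7 kcal/mol; computed: -46.1 kcal/mol; 0.4 kcal/mol apart, inside the count's margin of 1.1 kcal/mol. With the class's median, -50.2 kcal/mol plus 4.1 kcal/mol, the estimate for this step, -46.1 kcal/mol, meets the computed value to the tenth; on this step the class's rule is the closer of the two.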